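In `COC[S@:7](=O)[O:5][CH2:1][CH:9]=[CH2:3]>>COC[S@@:7](=O)([CH2:3][CH:9]=[CH2:1])=[O:5]`, C3-S7 has to be made and C1-O5 has to be broken. The step drawn here, read from left to right, is a [2,3] rearrangement of an allyl sulfinate to an allyl sulfone. In the reactant, S7 carries a methoxymethyl group, one doubly bonded oxygen and O5, and it is drawn as a stereocentre. O5 links S7 to the methylene carbon C1 of the allyl group. C1 is bonded to C9, and C9 carries the double bond to the terminal methylene C3. In the product, O5-S7 rises to a double bond, which gives S7 two doubly bonded oxygens beside the methoxymethyl group and C3. C3-C9 drops to a single bond and C9-C1 rises to a double bond, with C1 now the terminal methylene. At the saddle point the reacting atoms form a ring of five atoms. Each barrier stands above the reactant at its lowest located minimum; the geometries are those optimised in the gas phase, and a solvent model enters by single-point energies on them; barriers are told in electronic energy, at B3LYP-D3(BJ)/def2-SVP. For this step the calculation gives a barrier of 33.7 kcal/mol in the gas phase and of 30.6 kcal/mol in a conductor-like polarizable continuum model of acetonitrile, and the shift is -3.1 kcal/mol. Among the steps counted for the class, 96 in all, the median of the shifts is -3.2 kcal/mol, and -4.4 kcal/mol to -2.5 kcal/mol is the span of eight in ten; this step is one of the counted; it lies within that span. As for a further step of this class, the barrier in the gas phase less 3.2 kcal/mol serves as the estimate of the one in the conductor-like model of acetonitrile, in most cases within 1.2 kcal/mol (so far does the span reach from its median); that margin is on the change of medium alone. Carried out on this step, the rule gives 33.7 kcal/mol less 3.2 kcal/mol, that is 30.5 kcal/mol; computed in the conductor-like model of acetonitrile, the barrier is 30.6 kcal/mol; the gap, 0.1 kcal/mol, lies inside the margin; the barrier in the gas phase, left as it is, lies 3.1 kcal/mol from the value computed in the conductor-like model of acetonitrile.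

How often such an estimate holds was counted on some computed cases of the class; for further cases it may hold less often.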